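The bonds that have to break in `C[Si](C)(C)O[C@H]1C[C@H:4]2[CH:6]=[N:1][C@@H:2]1[N:5]=[N:3]2>>C[Si](C)(C)O[C@H]1C[CH:4]=[CH:6][N:1]=[CH:2]1.[N:3]#[N:5]` are C4-N3 and N5-C2. The step drawn here, read from left to right, is a retro-Diels-Alder loss of dinitrogen from the bicyclic adduct of an azine and an alkene. The reactant is one bicyclic molecule with C2 and C4 as its bridgehead carbons, joined by three bridges of two atoms each. One bridge is the pair N5 and N3, held by a double bond; a second is the pair N1 and C6, also held by a double bond; the third is a methylene carbon bonded to a carbon that bears a trimethylsilyloxy group. C2 carries one hydrogen and is bonded to N1, N5 and the carbon with the trimethylsilyloxy group. C4 carries one hydrogen and is bonded to N3, C6 and the methylene carbon. Atoms that are unbonded in the reactant stay unbonded on the product side, which holds two separate molecules. One is dinitrogen, built from N3 and N5, and its N3-N5 bond rises to a triple bond. The other is a six-membered ring with one nitrogen atom, and the trimethylsilyloxy group stands on one of its carbons. In this ring, C4-C6 rises to a double bond, C2-N1 rises to a double bond, and N1-C6 drops to a single bond. A reaction energy is the difference between the separate, relaxed molecules of the two sides; the geometries come from B3LYP-D3(BJ)/def2-SVP and stay the same at both levels; the energies are electronic, in the gas phase. From B3LYP/def2-SVP to B3LYP-D3(BJ)/def2-SVP this step's reaction energy goes from -36.7 kcal/mol to -29.4 kcal/mol: a shift of +7.3 kcal/mol. Within the class, over 538 counted steps, the shift has a median of +5.4 kcal/mol, eight of ten from +4.8 kcal/mol to +5.9 kcal/mol; this step, one of those counted, lies over that span. With a further step of this class in hand, the estimate of the reaction energy at B3LYP-D3(BJ)/def2-SVP is the value at B3LYP/def2-SVP plus 5.4 kcal/mol, usually to within 0.6 kcal/mol (how far that span reaches from its median); what the margin covers is the shift's spread among the counted steps, not the error of either level. On this step: -36.7 kcal/mol plus 5.4 kcal/mol gives -31.3 kcal/mol; the calculation at B3LYP-D3(BJ)/def2-SVP has -29.4 kcal/mol; the two values lie 1.9 kcal/mol apart, outside the margin.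

How often such an estimate holds was counted on some computed cases of the class; for further cases it may hold less often.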